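How high is the barrier for `CC1(C)[CH:4]=[CH:9][CH:5]=[CH:7]1.C[C:8]#[C:6]C#N>>CC1(C)[C@H:4]2[CH:9]=[CH:5][C@@H:7]1[C:6](C#N)=[C:8]2C`, and what does its transition state look like?

The forecaster's first thought was that the cyano group should activate the triple bond as an acceptor. Before following that thought, let us read the drawing together, because everything in the forecast grows out of it. As drawn, from left to right, this step is a Diels-Alder reaction with an alkyne as the dienophile. Partner A is `CC1(C)[CH:4]=[CH:9][CH:5]=[CH:7]1`, which bears C4, C5, C7 and C9, and partner B is `C[C:8]#[C:6]C#N`, which bears C6 and C8. Partner A is a five-membered ring, and C4 and C7 are each joined to the ring carbon that bears two methyl groups. Partner B carries the cyano group on C6 and a methyl group on C8. Two bonds form, C4-C8 and C7-C6. C4-C9 and C5-C7 drop to single bonds, and C9-C5 rises to a double bond. In the product, C6 and C8 are joined by a double bond.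

Now follow the forecaster's reasoning on the barrier. One would expect a demanding climb for an alkyne, because the forming ring would have to bend a linear carbon. The cyano group should lower that climb substantially. The methyl group on C8 should take a little of that back. The two methyl groups on partner A should add a further small cost. The forecaster judged that these terms would fix a single figure for the barrier.

The forecast on the geometry starts from the same cyano group. The forecaster reasoned that polarization would put the larger acceptor coefficient on C8. It expected C4-C8 to be the shorter of the two forming bonds, and it expected C7-C6 to lag. The methyl group on C8 was thought to dampen the difference. The forecaster pictured both forming bonds still well beyond single-bond distance and the ring only partly closed. It concluded that the transition state would sit at a central position along the path.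

With those expectations on the table, we can turn to the calculation and take the items one at a time. Begin with the overall form of the path. The path has a single stage.

Next comes the geometry of the saddle point. The optimised structure has C4-C8 measuring 2.13 Å at the transition state. The forecast of 2.20 Å for C4-C8 proved 0.07 Å too long, which counts as a hit. The other new bond has C7-C6 measuring 2.42 Å. The forecast of 2.40 Å for C7-C6 proved 0.02 Å too short, which counts as a hit. For scale, the optimised product has C4-C8 measuring 1.54 Å at the product end of the path and C7-C6 measuring 1.55 Å.

How high, then, is the climb to this structure? To answer that, we must fix our terms: here the level is ωB97M-V/def2-TZVP//B3LYP-D3(BJ)/def2-SVP in the gas phase, energies are told in electronic energy and a barrier is measured from the separated molecules, save where something else is named. Different methods can be compared on the same geometries, and one set of structures, the saddle point and the minima on both sides as optimised at B3LYP-D3(BJ)/def2-SVP, gives a barrier in electronic energy above the separated molecules in the gas phase of 16.2 kcal/mol at B3LYP-D3(BJ)/def2-SVP, 14.8 kcal/mol at B3LYP-D3(BJ)/6-31G(d), 20.1 kcal/mol at M06-2X/6-311+G(d,p), 21.7 kcal/mol at M06-2X/def2-TZVP and 21.1 kcal/mol at ωB97M-V/def2-TZVP. The blind forecast of 21.0 kcal/mol for the barrier in electronic energy above the separated molecules at ωB97M-V/def2-TZVP//B3LYP-D3(BJ)/def2-SVP in the gas phase proved 0.1 kcal/mol too low, which counts as a hit.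

Where does the climb go? We can pull the saddle point apart into its two distorted partners. The 17.3 kcal/mol of electronic energy to distort partner A, the 13.8 kcal/mol of electronic energy to distort partner B and the electronic interaction energy of -14.9 kcal/mol between them add up to the barrier of 16.2 kcal/mol in electronic energy above the separated molecules at B3LYP-D3(BJ)/def2-SVP in the gas phase. Between the two costs, the electronic distortion energy of partner A at B3LYP-D3(BJ)/def2-SVP in the gas phase, 17.3 kcal/mol, is larger than that of partner B, 13.8 kcal/mol.

Beyond the saddle point, the path ends at the product, with a reaction energy of -38.0 kcal/mol in electronic energy between the separate, relaxed molecules of the two sides at ωB97M-V/def2-TZVP//B3LYP-D3(BJ)/def2-SVP in the gas phase.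

Does a surrounding medium move the climb? The barrier, counted from the separated molecules, moves by 0.6 kcal/mol on the way from the gas phase into the SMD (solvation model based on density) continuum model of acetonitrile, at B3LYP-D3(BJ)/def2-SVP, in electronic energy: the two values count as about the same. The barrier, counted from the separated molecules, rises by 1.4 kcal/mol on the way from the gas phase into the SMD (solvation model based on density) continuum model of toluene, at B3LYP-D3(BJ)/def2-SVP, in electronic energy.

One question remains, the look of the transition state. The charges are IAO charges and the bond orders are of Wiberg's kind, in the IAO basis, at B3LYP-D3(BJ)/def2-SVP. The two new bonds show a C4-C8 bond order of 0.37 at the transition state and a C7-C6 bond order of 0.23. The alkyne carbons show a C8-C6 bond order of 2.26. Around the ring of partner A, the structure has a C9-C5 bond order of 1.36, a C4-C9 bond order of 1.44 and a C5-C7 bond order of 1.53. On the scale from reactants to product, C4-C8 stands at 38% of its change in bond order, and C7-C6 stands at 24% of its change in bond order. The two forming bonds have made 31% of their change in bond order on average. The blind forecast that the transition state would be central does not hold: the saddle point is early.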